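What sits on the atoms that react? Two groups do, in `CCC(=O)c1cccc(-[n:3]2[n:5][n:2][c:4](C)[n:9]2)c1>>CCC(=O)c1cccc([N-:3][N+:9]#[C:4]C)c1.[N:5]#[N:2]`: a methyl group on C4 and a substituted benzene ring on N3. The step drawn here, read from left to right, is a loss of dinitrogen from a 2,5-disubstituted tetrazole to a nitrile imine.

What is the reactant? In `CCC(=O)c1cccc(-[n:3]2[n:5][n:2][c:4](C)[n:9]2)c1`, a five-membered ring holds one carbon and four nitrogens, in the sequence N3, N5, N2, C4, N9, with N9 bonded back to N3. C4 is bonded to N2, N9 and the methyl carbon. N3 is bonded to N5, N9 and a carbon of the benzene ring. The benzene ring also carries a propanoyl group, a ketone with an ethyl chain, meta to N3. N5, N2 and N9 carry no substituent, and the reactant is drawn with no formal charge.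

Which bonds are lost? Two ring bonds break: C4-N2 and N3-N5. N5 and N2 are bonded to each other, and each has one further ring neighbour, N5 to N3 and N2 to C4. These two breaks therefore free the N5 and N2 pair from the ring, while N9 stays bonded to both N3 and C4.

What is new in the products? The pair becomes dinitrogen, `[N:5]#[N:2]`, with N5-N2 drawn as a triple bond. The other product, `C[C:4]#[N+:9][N-:3]c1cccc(C(=O)CC)c1`, has an open chain on the benzene ring. C4-N9 is drawn as a triple bond, and C4 bears the methyl group. N9 carries a formal positive charge. N3 carries a formal negative charge and bears the benzene ring.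

On geometries from B3LYP-D3(BJ)/def2-SVP throughout: electronic energies in the gas phase, with barriers from the reactant at its lowest located minimum. From B3LYP-D3(BJ)/def2-SVP to B3LYP-D3(BJ)/def2-TZVP this step's barrier goes from 38.5 kcal/mol to 35.1 kcal/mol: by -3.4 kcal/mol. For that change the class's median is -3.5 kcal/mol over 171 steps computed alike; eight of ten lie between -3.8 kcal/mol and -3.1 kcal/mol; this step lies inside that span. What to allow for on a next step of this class computed alike: 0.4 kcal/mol around the barrier at B3LYP-D3(BJ)/def2-SVP with the class's median added, as in eight of ten or more of these steps. For this step too the sum came within the allowance: 35.0 kcal/mol, 0.1 kcal/mol from its barrier at B3LYP-D3(BJ)/def2-TZVP; without the median added the miss is 3.4 kcal/mol; this step is itself among the 171 steps counted.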